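What catches the eye first in `Fc1ccc([C:4]#[N+:9][CH2-:2])cc1.NC(=O)[CH:6]=[CH2:7]>>NC(=O)[C@@H:6]1[C:4](c2ccc(F)cc2)=[N:9][CH2:2][CH2:7]1`? The forecaster reasoned that the methylene end C2 should be strongly nucleophilic. The step drawn here, read from left to right, is a 1,3-dipolar cycloaddition of a nitrile ylide to an alkene. Partner A is `[CH2-:2][N+:9]#[C:4]c1ccc(F)cc1`, which bears C2, C4 and N9, and partner B is `[CH2:7]=[CH:6]C(N)=O`, which bears C6 and C7. Two bonds form, C2-C7 and C4-C6, while C4-N9 drops from a triple to a double bond and C6-C7 drops to a single bond. The aryl group stands on C4, and the amide group stands on C6.

What would a reader of these structures make of that? The forecaster thought that the aryl group should help spread the charge and keep the dipole bent. It reasoned that partner B should be an electron-poor alkene with its lowest empty orbital largest on C7. The forecaster concluded that the main orbital interaction should pair C2 with C7. That bond would then be the more advanced of the two, and C4-C6 would stay behind it. The forecaster expected the amide group and the aryl group to delay C4-C6 further. It therefore expected C2-C7 to be short at the transition state and C4-C6 to be long.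

And the height of the climb? The forecaster reasoned that the barrier should be low because the gap to partner B should be small and the carbanion end very reactive. The forecaster pictured long forming bonds and a dipole bent only modestly. It concluded that the transition state should be early, closer to the reactants than to the product.

Each of these claims needs its own number, and distances come first. A distance at the saddle point says little without a yardstick, and the closed ring supplies one in C4-C6 measuring 1.54 Å at the product end of the path. The optimised saddle point has C4-C6 measuring 2.54 Å at the transition state. The forecast of 2.70 Å for C4-C6 was 0.16 Å too long.

What of the other new bond? Its yardstick is C2-C7 measuring 1.54 Å at the product end of the path, and the saddle point has C2-C7 measuring 2.41 Å at the transition state. As to that distance, the forecast of 2.20 Å for C2-C7 was 0.21 Å too short. Set side by side, C2-C7 at the transition state, 2.41 Å, is shorter than C4-C6, 2.54 Å.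

Distances alone leave the state of the bonding open, and the next quantities need a definition. Bond orders are Wiberg bond orders in the IAO basis and charges are IAO charges, at B3LYP-D3(BJ)/def2-SVP. What has to be known now is how far the bonding has come. The calculation has a bond order of 0.15 for C4-C6 at the transition state and a bond order of 0.27 for C2-C7, and in that same structure the bond order of C2-C7 at the transition state, 0.27, is larger than that of C4-C6, 0.15. Inside the partners, the saddle point shows a bond order of 1.66 for C6-C7 at the transition state and a bond order of 1.40 for C2-N9. As a share of the whole change, the two forming bonds have made 21% of their change in bond order on average. The same structure carries a synchronicity of 0.74 at the transition state. The blind forecast that the transition state would be early holds: this is an early transition state.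

Has charge moved between the partners by this point? In the calculation, partner A has given up 0.16 e of charge at the transition state, and partner B has taken up 0.16 e of charge at the transition state. One atom to inspect is C4, which carries -0.10 e on C4 at the reactant end of the path and then 0.10 e on C4 at the transition state.

Energies need their terms fixed before they can be read. The level is ωB97M-V/def2-TZVP//B3LYP-D3(BJ)/def2-SVP in the gas phase and the energies are given in electronic energy, unless something else is named; a barrier is counted from the complex of the two partners. Which orbitals lie within reach of each other? Partner A has the HOMO of partner A at -5.5 eV at B3LYP-D3(BJ)/def2-SVP, and partner B has the LUMO of partner B at -1.0 eV at B3LYP-D3(BJ)/def2-SVP. For the two possible pairings, the gap from the HOMO of partner A to the LUMO of partner B at B3LYP-D3(BJ)/def2-SVP, 4.5 eV, is smaller than the gap from the HOMO of partner B to the LUMO of partner A at B3LYP-D3(BJ)/def2-SVP, 5.3 eV.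

What does it cost to bring the partners into their saddle-point shapes? On that question, the electronic distortion energy of partner B at B3LYP-D3(BJ)/def2-SVP in the gas phase, 3.0 kcal/mol, is smaller than that of partner A, 12.3 kcal/mol. Against this cost stands an electronic interaction energy of -17.8 kcal/mol between the two distorted partners at the transition state at B3LYP-D3(BJ)/def2-SVP in the gas phase.

How many stages must be counted along the way? The path has a single stage. At its far end the path shows a -69.4 kcal/mol reaction energy in electronic energy between the minima at the two ends of the path at ωB97M-V/def2-TZVP//B3LYP-D3(BJ)/def2-SVP in the gas phase.

One question remains, the one the whole forecast was heading for: how high is the climb? The calculation gives an 8.7 kcal/mol barrier in electronic energy above the complex of the two partners at ωB97M-V/def2-TZVP//B3LYP-D3(BJ)/def2-SVP in the gas phase. The blind forecast of 6.0 kcal/mol for the barrier in electronic energy above the complex of the two partners at ωB97M-V/def2-TZVP//B3LYP-D3(BJ)/def2-SVP in the gas phase was 2.7 kcal/mol too low.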